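In `C[C:3](=O)[O:8]/[C:2](C)=[CH:1]\[C:5](C1CCC1)=[O:6]>>C[C:3](=O)[O:6]/[C:5](C1CCC1)=[CH:1]\[C:2](C)=[O:8]` one bond has to be made and one has to be broken: O6-C3 forms and O8-C3 breaks, and the acetyl group, with C3 as its carbonyl carbon, passes from O8 to O6. The starting molecule is an enol acetate with a ketone in the same chain. O8 is the ester oxygen, joined to C3 on one side and to C2 on the other. C3 carries a methyl group and a doubly bonded oxygen of its own. C2 carries a methyl group and is double-bonded to C1, and C1 carries one hydrogen and is joined to C5. C5 is the ketone carbon: it is double-bonded to O6 and carries a cyclobutyl group. The cyclobutyl group is a ring of four carbons. In the product, C5-C1 rises to a double bond and C1-C2 drops to a single bond, while O6-C5 drops to a single bond and C2-O8 rises to a double bond. O6 is now the ester oxygen on C5, and C2 is now a ketone carbon.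

As drawn, this reaction is a 1,5-shift of an acyl group between the two oxygens of an enol ester of a 1,3-dicarbonyl compound; a card (the numbers of one class's reactions, counted together) of that class is counted over 38 such reactions that we have computed ourselves; they all start from an enol formate, acetate or other ester formed at the acetyl group of a 1,3-diketone, or an enol acetate formed at the formyl group of a 3-oxoaldehyde; each holds 9 to 13 non-hydrogen atoms in all. At ωB97M-V/def2-TZVP//B3LYP-D3(BJ)/def2-SVP in the gas phase, all energies are electronic; a barrier counts from the minimum at the reactant end of the path. Eight of ten barriers of the card lie between 11.6 kcal/mol and 15.7 kcal/mol; the median is 14.3 kcal/mol. How far the median of the others carries as an estimate, the members show: left out in turn and given it, they are missed by 1.5 kcal/mol on the mean; for 71% of them it lies within two kcal/mol. Without this reaction in the count the card's median, its estimate, is 14.4 kcal/mol. Computed for this reaction itself, the barrier is 13.9 kcal/mol. Against the card's middle eight tenths this barrier lies inside the span. The estimate came out 0.5 kcal/mol too high, a miss smaller than the card's mean error of 1.5 kcal/mol. At the saddle point, O6-C3: between 1.67 Å and 1.77 Å in eight of ten of the card's reactions, 1.74 Å by the card's estimate, 1.74 Å in the calculation; O8-C3: between 1.67 Å and 1.78 Å in eight of ten of the card's reactions, 1.74 Å by the card's estimate, 1.74 Å in the calculation.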